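For the step `c1c[cH:6][c:1](C2CC2)[cH:7][c:10]1[O:11][CH2:4][CH:3]=[CH2:5]>>C1=C[CH:6]=[C:1](C2CC2)[C@@H:7]([CH2:5][CH:3]=[CH2:4])[C:10]1=[O:11]`, how far along its path does the saddle point lie, and where does that place the step among others of its class?

C7-C5 has to be made and O11-C4 has to be broken.

As drawn, from left to right, this step is a Claisen-type [3,3]-sigmatropic rearrangement of an allyl vinyl or allyl aryl ether, sulfide or amine.

The reactant, `[CH2:5]=[CH:3][CH2:4][O:11][c:10]1cc[cH:6][c:1](C2CC2)[cH:7]1`, is an allyl aryl ether. Its benzene ring carries the oxygen O11 on C10, and O11 carries the allyl chain through the methylene carbon C4. C4 is bonded to C3, the middle carbon of the chain, and C3 is joined by a double bond to the terminal methylene carbon C5. The ring carbon C7 stands next to C10 and bears one hydrogen. C1, the other neighbour of C7, bears the cyclopropyl group, and C6, next to C1, bears one hydrogen. The new carbon-carbon bond therefore goes to the ring position between the carbon that bears the oxygen and the carbon that bears the cyclopropyl group.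

The product, `[CH2:4]=[CH:3][CH2:5][C@H:7]1[C:10](=[O:11])C=C[CH:6]=[C:1]1C1CC1`, is a six-membered ring ketone. C7 now bears its hydrogen and the allyl chain, and it is drawn as a stereocentre. The chain is attached through C5, the carbon that was its terminal methylene in the reactant, and C4 is now the terminal methylene. The oxygen has left the chain and stays on C10.

Beside the one bond that forms and the one that breaks, six bonds change their order. C10-O11 rises to a double bond, the carbonyl group of the ketone. C4-C3 rises to a double bond. C3-C5 drops to a single bond. C7-C10 drops to a single bond. C1-C7 drops to a single bond. C6-C1 rises to a double bond. The two unlabelled ring carbons are joined by a double bond in the product as drawn. The cyclopropyl group keeps its three-membered ring on both sides of the equation, and in the product it stands on C1, right beside the carbon that bears the allyl chain.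

At the saddle point O11, C4, C3, C5, C7 and C10 form a six-membered ring with the shape of a boat, and C1 and C6 lie outside it.

Counted from the minimum at the reactant end of the path, the energies are electronic, at B3LYP-D3(BJ)/def2-SVP in the gas phase; how far a bond has come is measured by the share made of its change in Wiberg bond order from end to end of the path.

The step has a barrier of 36.8 kcal/mol and a reaction energy of +10.2 kcal/mol.

The saddle point has C7-C5 at 2.27 Å (bond order 0.34) and O11-C4 at 2.18 Å (bond order 0.26).

On the mean the two forming and breaking bonds have come 54% of their way at the saddle point; the 2,117 steps of its class computed alike show a median of 44%, eight of ten between 37% and 54%: this step lies at the upper edge of that span, within a point of its end.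

Up to a reaction energy of -16.3 kcal/mol, their median, these steps make up the more downhill half, with saddle points at a median of 41%; the other half at 46%: in this class the bonds have come less far at the saddle points of the more downhill steps; this step is of the less downhill half.

Three classes, computed alike and ordered by their median reaction energies, each with that median and, behind it, the median of how far the bonds have come at its saddle points: 274 steps of the kind a retro-Diels-Alder loss of dinitrogen from a 3,6-dihydropyridazine to a diene: -31.5 kcal/mol, 38%; this step's own class, 2,117 steps: -16.3 kcal/mol, 44%; 44 steps of the kind a loss of carbon dioxide from a 1,3,4-oxathiazol-2-one to a nitrile sulfide: +8.6 kcal/mol, 62%.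

On a next step of this step's class allow for 10 points to either side of the class's median: eight of ten or more of its steps lie within that; less far the more downhill that next step is.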